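`COC(=O)[C:2]1(C(=O)OC)[CH2:4][N:7]1c1ccncc1`

A: The left side is a three-membered ring of C2, C4 and N7. C2 carries two methyl ester groups, C4 is a plain methylene, and N7 bears a pyridine ring, joined through the carbon opposite the pyridine nitrogen.

B: And the right side? Write out the whole step.

A: Here it is: `COC(=O)[C:2]1(C(=O)OC)[CH2:4][N:7]1c1ccncc1>>COC(=O)[C-:2](C(=O)OC)[N+:7](c1ccncc1)=[CH2:4]`.

B: What changes between the two sides?

A: C2-C4 breaks. N7-C4 rises to a double bond. N7 now has the formal positive charge, and C2, still holding both ester groups, has the formal negative charge.

A: The step drawn here, read from left to right, is a ring opening of an aziridine to an azomethine ylide.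

B: Where do the geometries come from?

A: The saddle point and the minima on both sides were optimised at B3LYP-D3(BJ)/def2-SVP. Each other level is a single point on those geometries.

B: Then three things are open. How high is the barrier at each level? What does each level give for the reaction energy? And how large is the shift from the geometry's own level to each of the others?

A: Energies are given in electronic energy at B3LYP-D3(BJ)/def2-SVP in the gas phase, unless something else is named, and a barrier is counted from the reactant at its lowest located minimum. The opening of the ring meets a barrier in electronic energy above the reactant at its lowest located minimum at B3LYP-D3(BJ)/def2-SVP in the gas phase that comes to 29.4 kcal/mol.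

B: And the single points?

A: The first gives a barrier in electronic energy above the reactant at its lowest located minimum at M06-2X/def2-TZVP//B3LYP-D3(BJ)/def2-SVP in the gas phase that comes to 36.1 kcal/mol. The second gives a barrier in electronic energy above the reactant at its lowest located minimum at ωB97M-V/def2-TZVP//B3LYP-D3(BJ)/def2-SVP in the gas phase that comes to 35.8 kcal/mol.

B: Now the reaction energies, in the same order.

A: The calculation starts with a reaction energy in electronic energy between the separate, relaxed molecules of the two sides at B3LYP-D3(BJ)/def2-SVP in the gas phase that comes to 8.5 kcal/mol. Next comes a reaction energy in electronic energy between the separate, relaxed molecules of the two sides at M06-2X/def2-TZVP//B3LYP-D3(BJ)/def2-SVP in the gas phase that comes to 14.2 kcal/mol. The third entry is a reaction energy in electronic energy between the separate, relaxed molecules of the two sides at ωB97M-V/def2-TZVP//B3LYP-D3(BJ)/def2-SVP in the gas phase that comes to 14.6 kcal/mol.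

B: Back to the saddle point. What is the shift for the first single point?

A: In electronic energy in the gas phase, the change from B3LYP-D3(BJ)/def2-SVP to M06-2X/def2-TZVP//B3LYP-D3(BJ)/def2-SVP raises the barrier, counted from the reactant at its lowest located minimum, by 6.6 kcal/mol.

B: And for the second?

A: In electronic energy in the gas phase, the change from B3LYP-D3(BJ)/def2-SVP to ωB97M-V/def2-TZVP//B3LYP-D3(BJ)/def2-SVP raises the barrier, counted from the reactant at its lowest located minimum, by 6.4 kcal/mol.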